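`COC(=O)[C@:1]12C[C@](C)([N+](=O)[O-])[C@H:6]([CH:9]=[N:2]1)[N:5]=[N:8]2`

Start with the drawing. C1 carries the methyl ester and is bonded to N2, N8 and a ring methylene. C6 carries one hydrogen and sits next to a quaternary carbon bearing a methyl group and a nitro group. C9 is bonded to C6 and double-bonded to N2, while N5 and N8 form a double-bonded bridge between C6 and C1.

The reaction as drawn is `COC(=O)[C@:1]12C[C@](C)([N+](=O)[O-])[C@H:6]([CH:9]=[N:2]1)[N:5]=[N:8]2>>COC(=O)[C:1]1=[N:2][CH:9]=[CH:6][C@@](C)([N+](=O)[O-])C1.[N:5]#[N:8]`.

As drawn, from left to right, this step is a retro-Diels-Alder loss of dinitrogen from the bicyclic adduct of an azine and an alkene.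

C1-N8 and N5-C6 break, and N5 and N8 leave as dinitrogen. C1-N2 rises to a double bond, C6-C9 rises to a double bond, N5-N8 rises to a triple bond, and C9-N2 drops to a single bond.

The forecaster reasoned that loss of dinitrogen should make the step run downhill. It reasoned that the bicyclic frame should give up energy as it flattens into the six-membered ring. The forecaster judged that the ester on C1 should help the forming C1-N2 double bond by conjugation. It expected the quaternary carbon beside C6 to push C6 toward its flat product shape. Both effects should ease the barrier a little. One would then expect a barrier to cross and a negative reaction energy.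

How high is the climb? Unless something else is named, an energy here is an electronic energy at ωB97M-V/def2-TZVP on geometries from B3LYP-D3(BJ)/def2-SVP in the gas phase, and a barrier is counted from the reactant at its lowest located minimum. For this step the calculation finds a barrier in electronic energy above the reactant at its lowest located minimum at ωB97M-V/def2-TZVP//B3LYP-D3(BJ)/def2-SVP in the gas phase that comes to 10.1 kcal/mol. The blind forecast of 24.0 kcal/mol for the barrier in electronic energy above the reactant at its lowest located minimum at ωB97M-V/def2-TZVP//B3LYP-D3(BJ)/def2-SVP in the gas phase was 13.9 kcal/mol too high.

Now go through the kinds of energy for the same saddle point. With zero-point energy included, the step has a barrier in electronic energy with zero-point energy above the reactant at its lowest located minimum at ωB97M-V/def2-TZVP//B3LYP-D3(BJ)/def2-SVP in the gas phase that comes to 8.3 kcal/mol. Enthalpy gives a barrier in enthalpy above the reactant at its lowest located minimum at ωB97M-V/def2-TZVP//B3LYP-D3(BJ)/def2-SVP in the gas phase that comes to 8.6 kcal/mol. Going from electronic energy to enthalpy at B3LYP-D3(BJ)/def2-SVP in the gas phase lowers the barrier, counted from the reactant at its lowest located minimum, by 1.5 kcal/mol. Free energy with plain harmonic vibrations gives a barrier in free energy (harmonic, 1 atm) above the reactant at its lowest located minimum at ωB97M-V/def2-TZVP//B3LYP-D3(BJ)/def2-SVP in the gas phase that comes to 8.0 kcal/mol.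

Grimme's treatment of low modes gives each vibration an entropy between that of a harmonic oscillator and that of a free rotor, closer to the rotor the softer the vibration, while zero-point energy and enthalpy stay harmonic. With that treatment the step has a barrier in free energy (low modes after Grimme, 1 atm) above the reactant at its lowest located minimum at ωB97M-V/def2-TZVP//B3LYP-D3(BJ)/def2-SVP in the gas phase that comes to 8.1 kcal/mol. Changing the standard state, the harmonic treatment gives a barrier in free energy (harmonic, 1 M) above the reactant at its lowest located minimum at ωB97M-V/def2-TZVP//B3LYP-D3(BJ)/def2-SVP in the gas phase that comes to 8.0 kcal/mol, and the Grimme treatment gives a barrier in free energy (low modes after Grimme, 1 M) above the reactant at its lowest located minimum at ωB97M-V/def2-TZVP//B3LYP-D3(BJ)/def2-SVP in the gas phase that comes to 8.1 kcal/mol.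

A count can also start from the minimum at the reactant end of the path. Counted that way, the step has a barrier in electronic energy above the minimum at the reactant end of the path at ωB97M-V/def2-TZVP//B3LYP-D3(BJ)/def2-SVP in the gas phase that comes to 10.0 kcal/mol.

Where does the step lead? The step has a reaction energy in electronic energy between the minima at the two ends of the path at ωB97M-V/def2-TZVP//B3LYP-D3(BJ)/def2-SVP in the gas phase that comes to -38.1 kcal/mol. The step shows a reaction energy in electronic energy between the minima at the two ends of the path at B3LYP-D3(BJ)/def2-SVP in the gas phase that comes to -37.7 kcal/mol. The step has a reaction energy in electronic energy between the separate, relaxed molecules of the two sides at ωB97M-V/def2-TZVP//B3LYP-D3(BJ)/def2-SVP in the gas phase that comes to -36.5 kcal/mol. The blind forecast of -47.0 kcal/mol for the reaction energy in electronic energy between the separate, relaxed molecules of the two sides at ωB97M-V/def2-TZVP//B3LYP-D3(BJ)/def2-SVP in the gas phase was 10.5 kcal/mol too low.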